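Which bonds have to be made and which broken in this reaction: `c1ccc([C:9](COC/[CH:3]=[CH:7]/[CH:8]=[CH2:2])=[CH2:1])nc1>>c1ccc([C@@:9]23COC[C@H:3]2[CH:7]=[CH:8][CH2:2][CH2:1]3)nc1`? As drawn, from left to right, this step is an intramolecular Diels-Alder reaction.

Two bonds form, C2-C1 and C3-C9, and you will find no bond that breaks. Three drawn double bonds change: C2-C8, C7-C3 and C1-C9 each drop to a single bond. C8-C7, the single bond in the middle of the diene, rises to a double bond.

What is the reactant? It is one molecule, and it carries both the diene and the alkene. The diene runs through C3, C7, C8 and C2. C2 is a bare methylene end, and C7 and C8 bear one hydrogen each. C3 bears one hydrogen and a methylene group, and that methylene is attached to an ether oxygen. Another methylene joins the oxygen to C9, so three atoms link C3 and C9.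

What sits on the alkene? C9 bears that methylene and a pyridine ring, attached through the ring carbon next to the nitrogen, and it has no hydrogen. C1 is a bare methylene end with two hydrogens. Each end of the diene therefore meets one alkene carbon: C2 meets C1, and C3 meets C9.

And the product? It has a new six-membered carbocycle made up of C9, C3, C7, C8, C2 and C1, with its one double bond between C7 and C8. It also has a new five-membered ring that holds the oxygen, and the two rings share C3-C9. C9 now bears four carbons, one of them in the pyridine ring, and C3 keeps its hydrogen. Both are stereocentres as drawn.

In this class one molecule passes through the saddle point; level, geometries and harmonic frequencies: B3LYP-D3(BJ)/def2-SVP; an ideal gas, 298.15 K, 1 atm; barriers count from the reactant at its lowest located minimum. Added here are the changes in zero-point energy and thermal enthalpy and the entropy term, which is minus the temperature times the change in entropy. A correction of +4.8 kcal/mol leads from 19.3 kcal/mol in electronic energy to 24.1 kcal/mol in free energy. One molecule keeps its translation and nearly all its rotation: the entropy term alone comes to +5.3 kcal/mol. Four in five of 338 counted reactions of the class show a correction from +2.8 kcal/mol to +5.1 kcal/mol, median +4.1 kcal/mol; here it lies inside that range. A margin of 1.3 kcal/mol around the electronic barrier plus 4.1 kcal/mol took in at least four in five of these reactions: keep it for a further reaction. 19.3 kcal/mol plus 4.1 kcal/mol makes 23.4 kcal/mol; computed: 24.1 kcal/mol; the gap, 0.7 kcal/mol, lies inside the margin.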